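Start with what sits on the reacting atoms in `CC[N+:5](=[CH2:1])[O-:6].N#CC[N:3]=[CH2:8]>>CC[N:5]1[CH2:1][N:3](CC#N)[CH2:8][O:6]1`. The step drawn here, read from left to right, is a 1,3-dipolar cycloaddition of a nitrone to an imine. What is the nitrone here? It is `[CH2:1]=[N+:5]([O-:6])CC`: C1 is a methylene end, double-bonded to N5, and N5 carries an ethyl group, the formal positive charge and O6, which holds the formal negative charge. And the imine? It is `[CH2:8]=[N:3]CC#N`: C8 is a methylene end as well, double-bonded to N3, and N3 carries a cyanomethyl group. Which bonds must change to reach `CC[N:5]1[CH2:1][N:3](CC#N)[CH2:8][O:6]1`? Two new bonds form: C1-N3 joins the methylene end of the nitrone to the imine nitrogen, and O6-C8 joins the nitrone oxygen to the methylene end of the imine. C1-N5 drops to a single bond, and N3-C8 drops to a single bond. What do you see in the product? N5 and O6 carry no formal charge there, C1 stands between N5 and N3, and C8 stands between N3 and O6.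

All barriers rest on electronic energies from B3LYP-D3(BJ)/def2-SVP; barriers are heights above the separated molecules; a solvent model enters by single points alone, on the geometries optimised in the gas phase. The barrier of this step is 2.3 kcal/mol in the gas phase, 4.9 kcal/mol in a conductor-like polarizable continuum model of toluene; the shift with the change of medium is +2.6 kcal/mol. In the class as counted, 63 steps, the barrier shifts by a median of +1.9 kcal/mol, in eight of ten steps by +1.2 kcal/mol to +2.5 kcal/mol; this step, itself counted, lies above that span. Where a further step of this class comes in, the barrier in the gas phase plus 1.9 kcal/mol serves as the estimate of the one in the conductor-like model of toluene; the margin that goes with the estimate is 0.7 kcal/mol, the span's greatest distance from the median; the margin takes up the spread of the shift: how near a continuum model comes to a real solvent is another matter. With this step's own numbers the rule reads 2.3 kcal/mol plus 1.9 kcal/mol, or 4.2 kcal/mol, beside 4.9 kcal/mol computed in the conductor-like model of toluene; the gap, 0.7 kcal/mol, lies inside the margin; the barrier in the gas phase, left as it is, lies 2.6 kcal/mol from the value computed in the conductor-like model of toluene; a step past the span's end nearer the median may still be inside the margin, which goes by the longer side.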